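Start with the two molecules as drawn, `[cH:2]1[n:10][n:4][c:9](C2CCCC2)[n:6][n:1]1` and `[CH:8]#[C:3]OC`. The ring of the first has six atoms, four nitrogens and two carbons. C9 carries the cyclopentyl group and sits between N4 and N6, while C2 carries a hydrogen and sits between N1 and N10. On the alkyne, C3 carries the methoxy group and C8 carries a hydrogen. The reaction as drawn is `C1CCC([c:9]2[n:4][n:10][cH:2][n:1][n:6]2)C1.CO[C:3]#[CH:8]>>CO[C:3]1=[CH:8][C@H:2]2[N:10]=[N:4][C@:9]1(C1CCCC1)[N:6]=[N:1]2`. As drawn, from left to right, this step is a Diels-Alder reaction of an azine with an alkyne. Two bonds form, C2-C8 and C9-C3. In the drawn product, C8-C3 is a double bond, and so are N1-N6 and N10-N4.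

What would a chemist make of this from the structures alone? The forecaster reasoned that the methoxy group should push electron density into the alkyne. The forecaster judged that the cyclopentyl group should raise the barrier slightly, and that the methoxy group should more than make up for it. The forecaster reasoned that trading the triple bond and the ring for two new carbon-carbon single bonds and a carbon-carbon double bond should be strongly downhill. It reasoned that giving up such a nitrogen-rich ring should cost little. It judged that the bicyclic adduct should give a little of that energy back.

Now for the calculation. Unless something else is named, an energy here is an electronic energy at ωB97M-V/def2-TZVP on geometries from B3LYP-D3(BJ)/def2-SVP in the gas phase and a barrier is counted from the separated molecules. For this step the calculation gives a barrier that comes to 17.4 kcal/mol above the separated molecules, in electronic energy at ωB97M-V/def2-TZVP//B3LYP-D3(BJ)/def2-SVP in the gas phase. The blind forecast of 17.0 kcal/mol for the barrier in electronic energy above the separated molecules at ωB97M-V/def2-TZVP//B3LYP-D3(BJ)/def2-SVP in the gas phase came out 0.4 kcal/mol too low, which counts as a hit.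

That figure is one of several for the same saddle point. Zero-point energy brings a barrier that comes to 18.4 kcal/mol above the separated molecules, in electronic energy with zero-point energy at ωB97M-V/def2-TZVP//B3LYP-D3(BJ)/def2-SVP in the gas phase. The enthalpy of activation is the heat that must go in, at constant pressure, to take the molecules from the start to the saddle point. On that count the step has a barrier that comes to 17.7 kcal/mol above the separated molecules, in enthalpy at ωB97M-V/def2-TZVP//B3LYP-D3(BJ)/def2-SVP in the gas phase. At B3LYP-D3(BJ)/def2-SVP in the gas phase, enthalpy in place of electronic energy moves the barrier, counted from the separated molecules, by 0.3 kcal/mol: the two values count as about the same.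

Free energy is the next kind to look at, and here the step has a barrier that comes to 31.8 kcal/mol above the separated molecules, in free energy (harmonic, 1 atm) at ωB97M-V/def2-TZVP//B3LYP-D3(BJ)/def2-SVP in the gas phase. At B3LYP-D3(BJ)/def2-SVP in the gas phase, free energy (harmonic, 1 atm) in place of electronic energy raises the barrier, counted from the separated molecules, by 14.4 kcal/mol. A different handling of the low modes gives a barrier that comes to 32.0 kcal/mol above the separated molecules, in free energy (low modes after Grimme, 1 atm) at ωB97M-V/def2-TZVP//B3LYP-D3(BJ)/def2-SVP in the gas phase. The standard state is the last thing to change, which gives a barrier that comes to 29.9 kcal/mol above the separated molecules, in free energy (harmonic, 1 M) at ωB97M-V/def2-TZVP//B3LYP-D3(BJ)/def2-SVP in the gas phase. With both changes in place, the step has a barrier that comes to 30.1 kcal/mol above the separated molecules, in free energy (low modes after Grimme, 1 M) at ωB97M-V/def2-TZVP//B3LYP-D3(BJ)/def2-SVP in the gas phase.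

Next, keep the geometries and swap the method. With the saddle point and the minima on both sides kept as optimised at B3LYP-D3(BJ)/def2-SVP, the barrier in electronic energy above the separated molecules in the gas phase comes to 12.8 kcal/mol at B3LYP-D3(BJ)/def2-SVP, 21.0 kcal/mol at B3LYP/6-31G(d), 16.9 kcal/mol at B3LYP-D3(BJ)/def2-TZVP, 15.7 kcal/mol at M06-2X/6-311+G(d,p) and 17.4 kcal/mol at ωB97M-V/def2-TZVP. Taking the methods one at a time, from B3LYP-D3(BJ)/def2-SVP to B3LYP-D3(BJ)/def2-TZVP//B3LYP-D3(BJ)/def2-SVP the barrier, counted from the separated molecules, rises by 4.1 kcal/mol; both barriers are in electronic energy in the gas phase. Moving to another functional, from B3LYP-D3(BJ)/def2-SVP to M06-2X/6-311+G(d,p)//B3LYP-D3(BJ)/def2-SVP the barrier, counted from the separated molecules, rises by 2.9 kcal/mol; both barriers are in electronic energy in the gas phase. One further comparison remains, and from B3LYP-D3(BJ)/def2-SVP to B3LYP/6-31G(d)//B3LYP-D3(BJ)/def2-SVP the barrier, counted from the separated molecules, rises by 8.2 kcal/mol; both barriers are in electronic energy in the gas phase.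

Where does the step lead? The path closes with a reaction energy of -42.6 kcal/mol between the minima at the two ends of the path, in electronic energy at ωB97M-V/def2-TZVP//B3LYP-D3(BJ)/def2-SVP in the gas phase. Those same minima also give a reaction energy of -40.3 kcal/mol between the minima at the two ends of the path, in electronic energy at B3LYP-D3(BJ)/def2-SVP in the gas phase. The separated molecules give a reaction energy of -49.4 kcal/mol between the separate, relaxed molecules of the two sides, in electronic energy at ωB97M-V/def2-TZVP//B3LYP-D3(BJ)/def2-SVP in the gas phase. The blind forecast of -36.0 kcal/mol for the reaction energy in electronic energy between the separate, relaxed molecules of the two sides at ωB97M-V/def2-TZVP//B3LYP-D3(BJ)/def2-SVP in the gas phase came out 13.4 kcal/mol too high.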